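Which bonds have to be made and which broken, and between which labelled atoms? Read them off the reaction as drawn: `COC(=O)C[C:7]#[N+:5][S-:9].C=CC[CH:4]=[CH2:2]>>C=CC[C@@H:4]1[S:9][N:5]=[C:7](CC(=O)OC)[CH2:2]1`. As drawn, from left to right, this step is a 1,3-dipolar cycloaddition of a nitrile sulfide to an alkene.

What do you have on the left? One molecule is a methyl ester whose methylene carbon is bonded to C7. C7 is triple-bonded to N5, and N5 is bonded to S9, with a formal plus charge on N5 and a formal minus charge on S9. The other molecule is a five-carbon chain with a double bond at each end. The double bond that reacts is C2-C4: C2 is a methylene end, and C4 bears one hydrogen and the rest of the chain.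

Two bonds form, C7-C2 and S9-C4. And what goes? No pair of atoms comes apart: C2-C4 drops to a single bond, and C7-N5, triple on the left, is drawn double on the right. The formal charges are gone too. The product is one molecule with a five-membered ring of S9, N5, C7, C2 and C4. What sits on the ring carbons? C7 carries the methylene group with the methyl ester, C2 has two hydrogens, and C4 has one hydrogen and an allyl group, with its configuration drawn.

The two levels differ in how the energy is computed, not in the structures: the geometries are those of B3LYP-D3(BJ)/def2-SVP; all energies are electronic energies in the gas phase; each reaction energy is taken between the separate, relaxed molecules of the two sides. This step's reaction energy reads -41.6 kcal/mol at B3LYP/def2-SVP and -51.5 kcal/mol at B3LYP-D3(BJ)/def2-SVP: the reaction energy shifts by -9.9 kcal/mol. For this class (792 counted steps), the shift has its median at -10.1 kcal/mol; -11.9 kcal/mol to -8.1 kcal/mol holds eight of ten; this step is among those counted and lies inside that span. With a further step of this class in hand, the class's rule gives that step's reaction energy at B3LYP-D3(BJ)/def2-SVP as the one at B3LYP/def2-SVP less 10.1 kcal/mol, allowing 2.0 kcal/mol, that span's farthest reach from its median; the margin is on the shift between the two levels alone, not on how accurate either level is. Applied to this step, the rule turns -41.6 kcal/mol into -51.7 kcal/mol (less 10.1 kcal/mol), where B3LYP-D3(BJ)/def2-SVP gives -51.5 kcal/mol, 0.2 kcal/mol away, inside the margin.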